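Look at the groups on and next to the reacting atoms in this reaction: `CC(=O)[N-:7][N+:5](C)=[CH2:6].CC(=O)N[CH:8]=[CH2:4]>>CC(=O)N[C@H:8]1[CH2:6][N:5](C)[N:7](C(C)=O)[CH2:4]1`. The step drawn here, read from left to right, is a 1,3-dipolar cycloaddition of an azomethine imine to an alkene. What do you have on the left? In `[CH2:6]=[N+:5](C)[N-:7]C(C)=O`, N7 carries a negative formal charge and an acetyl group, and it is bonded to N5. N5 carries a positive formal charge and a methyl group, and it is double-bonded to the methylene carbon C6. And the partner? In `[CH2:4]=[CH:8]NC(C)=O`, C8 bears one hydrogen and the acetamido group, attached through its nitrogen, while C4 is a terminal methylene double-bonded to C8. Which bonds change? Two bonds form: C6-C8 forms between the methylene end of the azomethine imine and the substituted alkene carbon, and N7-C4 forms between the acetyl-bearing nitrogen and the terminal alkene carbon. C6-N5 drops to a single bond, and C8-C4 drops to a single bond. What is new in the product, `CC(=O)N[C@H:8]1[CH2:6][N:5](C)[N:7](C(C)=O)[CH2:4]1`? You get a five-membered ring with both formal charges gone, and C8 is now a stereocentre, drawn with one configuration. Measured from the separated molecules, the two barriers share one level, B3LYP-D3(BJ)/def2-SVP in the gas phase, which also gave geometries and harmonic frequencies; in this class two molecules meet at the saddle point. Zero-point energy is what a molecule's vibrations keep at absolute zero; a barrier takes in its change from starting point to saddle point. This step has an electronic barrier of 8.6 kcal/mol; with zero-point energy it stands at 9.9 kcal/mol: a correction of +1.3 kcal/mol. 101 steps of the class are counted: their median correction is +1.5 kcal/mol, and four of five run from +1.2 kcal/mol to +1.7 kcal/mol; this step's correction lies inside that range. A margin of 0.3 kcal/mol around the electronic barrier plus 1.5 kcal/mol took in at least four in five of these steps: keep it for a further step. Here: 8.6 kcal/mol plus 1.5 kcal/mol makes 10.1 kcal/mol, against 9.9 kcal/mol computed: 0.2 kcal/mol apart, inside the margin.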